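Look at what sits on the reacting atoms in the reaction as drawn: `COC(=O)c1cccc([C:1]2=[CH:4][C:10](=[O:6])[C:5](=[O:8])[O:9]2)c1>>COC(=O)c1cccc([C:1]([CH:4]=[C:10]=[O:6])=[O:9])c1.[C-:5]#[O+:8]`. The step drawn here, read from left to right, is a loss of carbon monoxide from a furan-2,3-dione to an alpha-oxoketene. The starting molecule has a five-membered ring made up of C1, C4, C10, C5 and O9. C1 carries the aryl group, a benzene ring with a methyl ester group meta to the point of attachment. C1 has a single bond to O9 and a double bond to C4. C4 bears the one hydrogen on the five-membered ring. Its other neighbour is C10, a ketone carbon with O6 as its oxygen. C5 is a carbonyl carbon too, with O8 as its oxygen, and it stands between C10 and O9, so the two carbonyl groups are neighbours and O9 is the ring oxygen of an ester linkage. Two bonds break in this step: O9-C5 and C5-C10. C5 leaves with O8 as carbon monoxide, and C5-O8 rises from a double bond to the triple bond of that small molecule. The rest of the ring opens to a chain. O9-C1 rises to a double bond, and C1 becomes a ketone carbon still bearing the aryl group. C4-C1 drops to a single bond. C10-C4 rises to a double bond, and C10 ends up as the ketene carbon, bonded to C4 on one side and O6 on the other. The level is B3LYP-D3(BJ)/def2-SVP throughout, and the kind of energy is electronic; no structure was relaxed in a solvent model: each such model acts on the gas-phase geometries as they are; each barrier stands above the reactant at its lowest located minimum. For this step a barrier of 28.0 kcal/mol in the gas phase stands beside one of 29.8 kcal/mol in a conductor-like polarizable continuum model of toluene; the shift with the change of medium is +1.8 kcal/mol. With 368 steps of this class counted, eight of ten shifts lie from +0.9 kcal/mol to +2.0 kcal/mol, around a median of +1.7 kcal/mol; this step is one of the counted; it lies within that span. When a further step of the class is taken up, the barrier in the gas phase plus 1.7 kcal/mol serves as the estimate of the one in the conductor-like model of toluene, plus or minus 0.8 kcal/mol (so far does the span reach from its median); that margin is on the change of medium alone. Taking this step as the case, 28.0 kcal/mol plus 1.7 kcal/mol is 29.7 kcal/mol; the barrier computed in the conductor-like model of toluene is 29.8 kcal/mol; the gap, 0.1 kcal/mol, lies inside the margin; the barrier in the gas phase, left as it is, lies 1.8 kcal/mol from the value computed in the conductor-like model of toluene.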